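Let us begin with what the forecaster had in front of it: the structures, the bonds that change, the level, the medium and the question asked. It had no number from the calculation.

We put the step on the board as it was given: `CS[B:2](SC)[CH2:3][C:5](C)=[O:8]>>CS[B:2](SC)[O:8][C:5](C)=[CH2:3]`.

As drawn, from left to right, this step is a 1,3-shift of boron from carbon to oxygen in an alpha-boryl ketone.

Let us read the left side slowly. B2 carries two methylthio groups and is bonded to the methylene carbon C3. C3 is joined to the carbonyl carbon C5, and C5 carries a methyl group and the oxygen O8. On the right side B2 is bonded to O8 and keeps both methylthio groups, and C5 keeps its methyl group. So B2-O8 forms and B2-C3 breaks. In the same step C5-O8 drops to a single bond and C3-C5 rises to a double bond.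

What can be said from this alone? The forecaster reasoned that a boron-oxygen bond should be much stronger than a boron-carbon bond. It expected a clearly exothermic step from that. The forecaster concluded that such a driving force should place the transition state early. One would then expect the boron-carbon bond to be only somewhat stretched from an ordinary single bond at that point. One would also expect the boron-oxygen bond to be still long there. The forecaster argued that the two methylthio groups should donate lone-pair density into the empty boron orbital and raise the barrier somewhat. It also reasoned that sulfur should be a weak enough donor to leave boron a reasonable acceptor. The forecaster judged that the geometric constraint of the cyclic transition state should be the main cost. From there it guessed one figure for the barrier and one length for each of the two bonds.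

Now we turn to the calculation, and to the energies: what follows is enthalpy at PBE0-D3(BJ)/def2-TZVP on geometries from B3LYP-D3(BJ)/def2-SVP in the gas phase wherever nothing else is named, with each barrier counted from the reactant at its lowest located minimum. We look at the two ends of the step and find a -5.9 kcal/mol reaction energy in enthalpy between the separate, relaxed molecules of the two sides at PBE0-D3(BJ)/def2-TZVP//B3LYP-D3(BJ)/def2-SVP in the gas phase. The saddle point between those ends carries a 23.1 kcal/mol barrier in enthalpy above the reactant at its lowest located minimum at PBE0-D3(BJ)/def2-TZVP//B3LYP-D3(BJ)/def2-SVP in the gas phase. The blind forecast of 18.0 kcal/mol for the barrier in enthalpy above the reactant at its lowest located minimum at PBE0-D3(BJ)/def2-TZVP//B3LYP-D3(BJ)/def2-SVP in the gas phase lies 5.1 kcal/mol under the calculated value.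

Next comes the bond that breaks. The path opens with B2-C3 measuring 1.59 Å at the reactant end of the path, and the saddle point has B2-C3 measuring 1.88 Å at the transition state. The forecast of 1.88 Å for B2-C3 is exactly the calculated value and counts as a hit.

Then comes the bond that forms. The path closes with B2-O8 measuring 1.36 Å at the product end of the path, and the optimised saddle point has B2-O8 measuring 1.53 Å at the transition state. The forecast of 1.95 Å for B2-O8 is 0.42 Å longer than the calculated value.

Charges and bond orders come next on the board: the charges are IAO charges and the bond orders are of Wiberg's kind, in the IAO basis, at B3LYP-D3(BJ)/def2-SVP. On boron we write a charge of -0.07 e on B2 at the reactant end of the path and a charge of 0.07 e on B2 at the transition state. At the other end of the new bond we write a charge of -0.41 e on O8 at the reactant end of the path and a charge of -0.36 e on O8 at the transition state.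

How far has each bond come at the saddle point? The bond that forms shows a B2-O8 bond order of 0.74, and the bond that breaks shows a B2-C3 bond order of 0.55. The remaining pair on the board shows a C3-C5 bond order of 1.34 and a C5-O8 bond order of 1.29. In terms of progress, B2-O8 has made 64% of its change in bond order, and B2-C3 has made 44% of its change in bond order. At the transition state, B2-C3 is less advanced than B2-O8. The two forming and breaking bonds have made 54% of their change in bond order on average at the transition state. We also note a synchronicity of 0.81 at the transition state, and along the path the bonds change in one stage.

Where, then, does the saddle point lie on the path? The blind forecast that the transition state would be early does not hold: the saddle point is central.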